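What can be read off the drawings alone? The first partner, `C/[N+:4]([CH2-:8])=[CH:7]/C#N`, has a positively charged nitrogen, N4, bearing a methyl group. On one side of N4 sits C8, a methylene carbon drawn with the negative charge; on the other side sits C7, drawn with a double bond to N4 and carrying a cyano group. The second partner, `O=[N+]([O-])[CH:2]=[CH2:1]`, is an alkene with a nitro group on C2 and a bare methylene end, C1.

The product is `C[N:4]1[CH2:8][CH2:1][C@@H:2]([N+](=O)[O-])[C@H:7]1C#N`, a five-membered ring. To reach it, C7-C2 forms and C8-C1 forms. In the ring the cyano-bearing carbon is thus joined to the nitro-bearing carbon, and the two methylene carbons are joined to each other. The alkene bond C2-C1 drops to a single bond, and so does the N4-C7 double bond. The formal charges on N4 and C8 are gone in the product. The transition state located for this pairing has the exo shape.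

That much is drawing. What has to be known beyond it? How high is the climb? Where on the path does the top lie? Do the two new bonds close as a pair, or one after the other?

A height means nothing until its reference is fixed: barriers are counted from the complex of the two partners; unless something else is named they are given in electronic energy, in the gas phase, at B3LYP-D3(BJ)/def2-SVP. A statement on how far a bond has come needs its yardstick as well: the bond orders are of Wiberg's kind, in the IAO basis.

The height is the thing to ask for now. The search for the saddle point yields a barrier of 0.9 kcal/mol in electronic energy above the complex of the two partners at B3LYP-D3(BJ)/def2-SVP in the gas phase. How does a second method judge the same geometries? A single-point evaluation returns a barrier of 2.3 kcal/mol in electronic energy above the complex of the two partners at ωB97M-V/def2-TZVP//B3LYP-D3(BJ)/def2-SVP in the gas phase.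

Where does this top lie? On the computed path, the transition state comes at 17% of the stretch of the path in which the bonds change.

Now the molecule itself, just past the top. The two things to look at are the gap between the methylene carbons and the gap between the two substituted carbons. In the calculation, 24% into the stretch of the path in which the bonds change, the electronic energy at B3LYP-D3(BJ)/def2-SVP in the gas phase stands at 0.7 kcal/mol above the complex of the two partners; C7-C2 is 2.71 Å long (bond order 0.18), C8-C1 is 2.23 Å long (0.36).

What is the sequence over the whole path? According to the computed bond orders, along the path C7-C2 lags behind C8-C1.

A sceptic then asks where each bond passes its midpoint. For the methylene pair, C8-C1 is half changed at 35% of the stretch of the path in which the bonds change. For the substituted pair, C7-C2 is half changed at 65% of that stretch.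

It remains to look close to the product end, at the same two distances and at the energy beside them. There, 97% into the stretch of the path in which the bonds change, the electronic energy at B3LYP-D3(BJ)/def2-SVP in the gas phase stands at 39.2 kcal/mol below the complex of the two partners; C7-C2 is 1.78 Å long (bond order 0.82), C8-C1 is 1.56 Å long (0.98).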